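Bonds to make and break, read straight off `C1COC(C/[C:3](=[O+:5]/[O-:1])[CH2:8]C2OCCO2)O1>>C1COC(C/[C:3]([O:5][OH:1])=[CH:8]\C2OCCO2)O1`: H8-O1 and H8-C8. As drawn, from left to right, this step is a 1,4-shift of a hydrogen from the syn alkyl group of a carbonyl oxide to its end oxygen.

Left side: a neutral carbonyl oxide. C3 is double-bonded to O5, O5 is singly bonded to the end oxygen O1, and the drawing puts a formal plus on O5 and a formal minus on O1. C3 carries two carbon substituents, and as drawn they are the same group: a methylene bearing a cyclic acetal. One of these methylenes is C8, which holds H8 and one further hydrogen. Each acetal is a five-membered ring of two oxygens and three carbons, and the ring carbon between the two oxygens is the one attached to the methylene. Walking the chain from the carbon that holds H8 gives C8, C3, O5, O1: four heavy atoms in a row.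

Right side: a neutral vinyl hydroperoxide, drawn with no formal charges. H8 passes from C8 to O1: the new bond is H8-O1, and H8-C8 is lost. C8-C3 rises to a double bond, and C3-O5 drops to a single bond. C8 is now an alkene carbon bearing one hydrogen and its acetal ring. C3 is the other alkene carbon, bearing O5 and the remaining methylene with its acetal ring. O1 is now the hydroxyl end of the peroxide unit, and O5 links it to C3.

A reaction energy is the difference between the reactant and the product, each at its lowest located minimum; electronic energies in the gas phase are used throughout; the two levels differ in how the energy is computed, not in the structures: the geometries are those of B3LYP-D3(BJ)/def2-SVP. At M06-2X/def2-TZVP this step's reaction energy is -22.7 kcal/mol; at ωB97M-V/def2-TZVP it is -21.3 kcal/mol; the shift is +1.4 kcal/mol. Over 62 counted steps of this class, the shift has its median at +1.7 kcal/mol; +1.3 kcal/mol to +2.2 kcal/mol holds eight of ten; this step is among those counted and lies inside that span. On a further step of the class, the class's rule gives that step's reaction energy at ωB97M-V/def2-TZVP as the one at M06-2X/def2-TZVP plus 1.7 kcal/mol, usually to within 0.5 kcal/mol (how far that span reaches from its median); it is the shift's spread that the margin measures: how near either level comes to the true value is another matter. On this step: -22.7 kcal/mol plus 1.7 kcal/mol gives -21.0 kcal/mol; at ωB97M-V/def2-TZVP the calculation gives -21.3 kcal/mol; the two values lie 0.3 kcal/mol apart, inside the margin.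

How often such an estimate holds was counted on some computed cases of the class; for further cases it may hold less often.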